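`CO[C:8]1=[CH:3][C:4](=O)[C@H:1]1Cl`

Take the reactant as you see it here, with a methoxy group on C8, a chlorine and a hydrogen on C1, a carbonyl oxygen on C4 and one hydrogen on C3: `CO[C:8]1=[CH:3][C:4](=O)[C@H:1]1Cl>>CO/[C:8]([CH:3]=[C:4]=O)=[CH:1]\Cl`. As drawn, from left to right, this step is an electrocyclic ring opening of a cyclobutenone to a vinylketene.

What does the ring look like on the left? Four carbons make it up, in the order C8, C3, C4, C1, and C1 is bonded to C8. C8 and C3 share the one carbon-carbon double bond of the ring, and that puts the methoxy oxygen directly on an alkene carbon. C4 is the carbonyl carbon, joined to C3 on one side and to C1 on the other. C1 is the one ring carbon with four single bonds, and it is drawn as a stereocentre. The chlorine therefore stands on a neighbour of the carbonyl carbon, and the methoxy group stands on the other ring neighbour of C1.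

Which bond is lost? C4-C1 breaks, and no other bond breaks in this step. No new pair of atoms is joined, and the other three changes are changes of order among bonds already drawn. What are they? C4-C3 rises to a double bond, C8-C1 rises to a double bond, and C3-C8 drops to a single bond.

What do you have on the right? An open chain with no ring left: C4 is a ketene carbon with double bonds to C3 and to its oxygen, and C1, still bearing hydrogen and chlorine, is now an alkene carbon double-bonded to C8, which keeps the methoxy group.

Barriers from the reactant at its lowest located minimum, in electronic energy, in the gas phase, on geometries optimised at B3LYP-D3(BJ)/def2-SVP. Between B3LYP-D3(BJ)/def2-SVP and ωB97M-V/def2-TZVP this step's barrier moves by +3.4 kcal/mol: from 22.1 kcal/mol to 25.5 kcal/mol. Of its class 578 steps are computed alike: for them that move has a median of +3.4 kcal/mol, and eight of ten lie between +2.4 kcal/mol and +4.4 kcal/mol: this step lies inside that span. A next step of this class computed alike: its barrier at B3LYP-D3(BJ)/def2-SVP plus the class's median, give or take 1.0 kcal/mol, is what to expect at ωB97M-V/def2-TZVP: it held in eight of ten or more of these steps. Tried on this step: 25.5 kcal/mol expected, 25.5 kcal/mol found at ωB97M-V/def2-TZVP: off by 0.0 kcal/mol, inside the allowance.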